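Start with what is drawn. The diene of the chloro member is `C/[CH:8]=[CH:9]/[CH:4]=[CH:5]/Cl`, that of the cyano member `C/[CH:8]=[CH:9]/[CH:4]=[CH:5]/C#N`, and both meet the same partner, `[CH2:1]=[CH:6]C#N`. In the diene, C8 bears a methyl group and C5 bears the group that is varied, a chlorine atom or a cyano group. In the partner, C6 bears a cyano group and C1 is a plain methylene end. Two bonds form, C8-C6 and C5-C1, and the product is a ring of six atoms, as in `C/[CH:8]=[CH:9]/[CH:4]=[CH:5]/Cl.N#C[CH:6]=[CH2:1]>>C[C@H:8]1[CH:9]=[CH:4][C@@H:5](Cl)[CH2:1][C@H:6]1C#N`. The change therefore sits directly on an atom that gains a bond, C5, and nowhere else. Both transition states are endo rings of six reacting atoms.

What would one expect from this alone? The forecaster reasoned that the barrier should depend chiefly on how well the diene can give electrons to its partner. It thought a cyano group on the diene end would pull electron density out of the diene and weaken that ability. The forecaster argued that this group would also be conjugated with the diene, and that some of this stabilisation would be given up on the way to the transition state. Chlorine was thought to pull through the bond framework and to give back through its lone pairs, and its net effect on the diene should then be slight. The forecaster expected the chloro member to have the lower barrier, by a definite margin.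

A word on conventions: energies are given in electronic energy at ωB97M-V/def2-TZVP//B3LYP-D3(BJ)/def2-SVP in the gas phase, unless something else is named, and a barrier is counted from the separated molecules. On the order of the two members, the blind forecast that the chloro member would have the lower barrier holds: the barrier in electronic energy above the separated molecules at ωB97M-V/def2-TZVP//B3LYP-D3(BJ)/def2-SVP in the gas phase for the cyano member, 19.7 kcal/mol, is higher than that for the chloro member, 18.4 kcal/mol. The size of the gap is the second matter: the blind forecast of 3.0 kcal/mol for the gap by which the chloro member would lie below the other, both barriers taken in electronic energy above the separated molecules at ωB97M-V/def2-TZVP//B3LYP-D3(BJ)/def2-SVP in the gas phase, came out 1.7 kcal/mol too large, which counts as a hit. Stated from one member to the other, the barrier in electronic energy above the separated molecules at ωB97M-V/def2-TZVP//B3LYP-D3(BJ)/def2-SVP in the gas phase of the chloro member lies 1.3 kcal/mol below that of the cyano member.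

Now the two transition states, for which the bond orders are of Wiberg's kind, in the IAO basis and the charges are IAO charges, at B3LYP-D3(BJ)/def2-SVP. The varied group stands on C5. That atom is the one to ask about at once, and the charge on C5 at the transition state of the chloro member, -0.12 e, is more positive than that at the transition state of the cyano member, -0.17 e. How evenly do the six bonds change? In the optimised structures, the synchronicity at the transition state of the cyano member, 0.87, is larger than that at the transition state of the chloro member, 0.81. Beyond these two differences, the two members are about the same in the mean share of their change in bond order that the two forming bonds have made, the charge on C8, the charge on C6 and the charge on C1, all at the transition state. As for the position along the path, the transition state is early in both members. The end of the step differs too: the reaction energy in electronic energy between the separate, relaxed molecules of the two sides at ωB97M-V/def2-TZVP//B3LYP-D3(BJ)/def2-SVP in the gas phase for the cyano member, -41.3 kcal/mol, is higher than that for the chloro member, -44.7 kcal/mol. Finally the barriers at the level of the geometries themselves, where the barrier in electronic energy above the separated molecules at B3LYP-D3(BJ)/def2-SVP in the gas phase for the chloro member, 12.1 kcal/mol, is lower than that for the cyano member, 14.1 kcal/mol.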